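In `Br[c:4]1[cH:1][cH:6]o[cH:2]1` the five-membered ring holds one oxygen, flanked by C2 and C6; the bromine stands on C4, next to C2. In `C/[CH:8]=[CH:5]/C#N` the double bond C5-C8 bears the cyano group on C5 and a methyl group on C8. In the product `C[C@H:8]1[C@H:5](C#N)[C@@H:6]2[CH:1]=[C:4](Br)[C@H:2]1O2` the bonds C6-C5 and C2-C8 are new bonds, C6-C1, C4-C2 and C5-C8 each drop to a single bond, and C1-C4 rises to a double bond. The ring oxygen ends as a bridge between C2 and C6. At the endo transition state the reacting atoms form a ring of six atoms.

The forecaster reasoned that the cyano group makes the alkene a willing partner for the ring. It reasoned that the methyl group on C8 works against this by mild donation. The methyl-bearing carbon was expected to meet the end of the ring next to the bromine, which should add to the barrier. The forecaster thought that the bromine does little for reactivity. Giving up the cyclic stabilisation of the ring was expected to be the main cost on the way up. For the reaction energy, the forecaster argued that trading two pi bonds for two sigma bonds is strongly favourable, but that the lost stabilisation and the bridged skeleton would take back a large share.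

The convention comes ahead of any energy: barriers are counted from the separated molecules; unless something else is named they are given in electronic energy, in the gas phase, at ωB97M-V/def2-TZVP//B3LYP-D3(BJ)/def2-SVP. For this saddle point the calculation gives a barrier in electronic energy above the separated molecules at ωB97M-V/def2-TZVP//B3LYP-D3(BJ)/def2-SVP in the gas phase that comes to 20.1 kcal/mol. The blind forecast of 24.0 kcal/mol for the barrier in electronic energy above the separated molecules at ωB97M-V/def2-TZVP//B3LYP-D3(BJ)/def2-SVP in the gas phase lies 3.9 kcal/mol over the calculated value. The product side is described by a -15.1 kcal/mol reaction energy in electronic energy between the separate, relaxed molecules of the two sides at ωB97M-V/def2-TZVP//B3LYP-D3(BJ)/def2-SVP in the gas phase. On that quantity, the blind forecast of -12.0 kcal/mol for the reaction energy in electronic energy between the separate, relaxed molecules of the two sides at ωB97M-V/def2-TZVP//B3LYP-D3(BJ)/def2-SVP in the gas phase lies 3.1 kcal/mol over the calculated value.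

The same saddle point carries other numbers once the kind of energy changes. Zero-point energy is the vibrational energy that a molecule keeps even in its lowest vibrational state. With it included, going from electronic energy to electronic energy with zero-point energy at B3LYP-D3(BJ)/def2-SVP in the gas phase raises the barrier, counted from the separated molecules, by 1.5 kcal/mol. For the thermal step, going from electronic energy to enthalpy at B3LYP-D3(BJ)/def2-SVP in the gas phase moves the barrier, counted from the separated molecules, by 0.7 kcal/mol, which counts as about the same. In the harmonic treatment, going from electronic energy to free energy (harmonic, 1 atm) at B3LYP-D3(BJ)/def2-SVP in the gas phase raises the barrier, counted from the separated molecules, by 14.6 kcal/mol. With the low modes treated after Grimme and the standard state changed, one finds a barrier in free energy (low modes after Grimme, 1 M) above the separated molecules at ωB97M-V/def2-TZVP//B3LYP-D3(BJ)/def2-SVP in the gas phase that comes to 33.4 kcal/mol.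

Next the level is varied: on the geometries optimised at B3LYP-D3(BJ)/def2-SVP, the saddle point's and those of the minima on both sides, the barrier in electronic energy above the separated molecules in the gas phase comes to 16.5 kcal/mol at B3LYP-D3(BJ)/def2-SVP, 20.3 kcal/mol at M06-2X/def2-TZVP, 15.6 kcal/mol at PBE0-D3(BJ)/def2-TZVP, 22.1 kcal/mol at ωB97X-D/def2-TZVP and 20.1 kcal/mol at ωB97M-V/def2-TZVP. For one of these, set against B3LYP-D3(BJ)/def2-SVP, ωB97X-D/def2-TZVP//B3LYP-D3(BJ)/def2-SVP raises the barrier, counted from the separated molecules, by 5.6 kcal/mol, both in electronic energy in the gas phase. Finally the medium: going from the gas phase to the SMD (solvation model based on density) continuum model of acetonitrile at B3LYP-D3(BJ)/def2-SVP, in electronic energy, moves the barrier, counted from the separated molecules, by 0.1 kcal/mol, which counts as about the same; likewise, going from the gas phase to the SMD (solvation model based on density) continuum model of toluene at B3LYP-D3(BJ)/def2-SVP, in electronic energy, moves the barrier, counted from the separated molecules, by 0.4 kcal/mol, which counts as about the same.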